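Reading `CC/[N:4]=[N+:8](\C)[N-:6]C(C)=O.C[CH:7]=[CH2:9]>>CC[N:4]1[N:8](C)[N:6](C(C)=O)[C@@H:7](C)[CH2:9]1`, the bonds to be made are N4-C9 and N6-C7. As drawn, from left to right, this step is a 1,3-dipolar cycloaddition of an azimine to an alkene. The azimine `CC/[N:4]=[N+:8](\C)[N-:6]C(C)=O` is an open chain of three nitrogens, N4, N8 and N6, with a formal positive charge on the middle atom N8 and a formal negative charge on N6. N4 carries an ethyl group, N8 a methyl group, and N6 an acetyl group attached through its carbonyl carbon. N4-N8 is drawn as a double bond and N8-N6 as a single bond. The alkene is propene, `[CH2:9]=[CH:7]C`: C7 bears a methyl group and one hydrogen, and C9 is the methylene end, with two hydrogens. The product `CC[N:4]1[CH2:9][C@H:7](C)[N:6](C(C)=O)[N:8]1C` is one molecule with no formal charges, and its ring of five atoms runs N4, N8, N6, C7, C9. N4-N8 drops to a single bond, and C9-C7 drops to a single bond. None of the bonds drawn on the reactant side is lost outright. The methyl-bearing carbon C7 is bonded to the acetyl-bearing nitrogen N6, and the methylene end C9 to the ethyl-bearing nitrogen N4. C7 is a stereocentre, drawn with one defined configuration. The energies are electronic, in the gas phase; only the level of the energy changes: the geometries are those of B3LYP-D3(BJ)/def2-SVP; a reaction energy is the difference between the separate, relaxed molecules of the two sides. From B3LYP-D3(BJ)/def2-SVP to B3LYP-D3(BJ)/def2-TZVP this step's reaction energy goes from -49.8 kcal/mol to -40.4 kcal/mol, a shift of +9.4 kcal/mol. Among the 232 steps counted for this class, the shift has a median of +10.0 kcal/mol, eight of ten from +8.5 kcal/mol to +11.5 kcal/mol; this step is among those counted and lies inside that span. As to a further step of the class, the reaction energy at B3LYP-D3(BJ)/def2-TZVP is estimated as the one at B3LYP-D3(BJ)/def2-SVP plus 10.0 kcal/mol, with a margin of 1.5 kcal/mol (how far the span above reaches from its median); the margin is on the shift between the two levels alone, not on how accurate either level is. This step by the rule: -49.8 kcal/mol plus 10.0 kcal/mol comes to -39.8 kcal/mol; the value computed at B3LYP-D3(BJ)/def2-TZVP is -40.4 kcal/mol; the difference, 0.6 kcal/mol, is inside the margin.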